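Study notes on one step, drawn with labels: `CN(C)C(=O)[CH:2]=[N+:7]=[N-:5].FC(F)(F)OC[C:3]#[CH:1]>>CN(C)C(=O)[C@H:2]1[N:7]=[N:5][C:3](COC(F)(F)F)=[CH:1]1`.

On seeing these structures, the forecaster reasoned that the amide group on C2 would lower the dipole's highest occupied orbital and, mistakenly, that it would make C2 the more electrophilic end, which in a diazo compound is the terminal nitrogen, N5. As drawn, from left to right, this step is a 1,3-dipolar cycloaddition of a diazo compound to an alkyne. For the notes, partner A is `CN(C)C(=O)[CH:2]=[N+:7]=[N-:5]`, which bears C2, N5 and N7, and partner B is `[CH:1]#[C:3]COC(F)(F)F`, which bears C1 and C3.

Reading the drawing: C2 carries the dimethylamide group, C1 is the terminal alkyne carbon, and C3 carries the trifluoromethoxymethyl group. Two bonds form, C2-C1 and N5-C3, and they close a ring of five atoms: C2, N7, N5, C3 and C1.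

Back to the forecast. The forecaster judged the alkyne to be only weakly activated. It reasoned that the interaction between the two molecules would not be strongly polarized. The forecaster argued that the loss of conjugation would cost some energy as C2 pyramidalized. The forecaster judged the barrier from these points.

For the geometry, the forecaster expected C1 to come closer to C2 than C3 comes to N5, since in its view C2 should have the larger coefficient in the dipole's lowest empty orbital (probably a mistake, as N5 is the end likely to have it) and C1 should be the more polarizable end. The forecaster reasoned that N5 would be the less nucleophilic terminus once the amide pulled density away, and that the substituent on C3 would count against that bond too. N5-C3 was expected to be noticeably the longer of the two contacts. The forecaster concluded that the transition state would be early, with both bonds well beyond their final lengths and the ring far from closed.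

Now the calculation. The saddle point carries a single imaginary frequency of 446i cm-1, and the path has a single stage. In that mode, C2-C1 makes up 65% of the stretching of the two forming bonds in the imaginary mode, and N5-C3 makes up 35% of the stretching of the two forming bonds in the imaginary mode. The reacting atoms form a ring of five atoms at the transition state.

Take the new carbon-carbon bond. The path finishes with C2-C1 at 1.49 Å at the product end of the path, and the optimised saddle point has C2-C1 at 2.18 Å at the transition state. The forecast of 2.20 Å for C2-C1 was 0.02 Å too long, which counts as a hit.

For the new nitrogen-carbon bond, the end point is N5-C3 at 1.43 Å at the product end of the path, while the saddle point has N5-C3 at 2.38 Å at the transition state. The forecast of 2.50 Å for N5-C3 was 0.12 Å too long, which counts as a hit.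

Next, the electronic side of the same structure, where by bond order is meant the Wiberg bond order in the IAO basis, by charge the IAO charge, at B3LYP-D3(BJ)/def2-SVP. The bond order of C2-C1 at the transition state, 0.33, is larger than that of N5-C3, 0.23. Counted as progress, C2-C1 stands at 32% of its change in bond order at the transition state, and N5-C3 stands at 21% of its change in bond order. The two forming bonds have made 26% of their change in bond order on average. The same structure has a synchronicity of 0.79 at the transition state. Among the bonds already present in the partners, the saddle point has a bond order of 1.28 for C2-N7 at the transition state, a bond order of 2.53 for C1-C3 and a bond order of 2.30 for N7-N5. As for the look of the saddle point, the blind forecast that the transition state would be early holds: the saddle point is early.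

Energies come last. Energies are given in electronic energy at ωB97M-V/def2-TZVP//B3LYP-D3(BJ)/def2-SVP in the gas phase and a barrier is counted from the separated molecules, unless something else is named. Over the whole step the calculation arrives at a reaction energy that comes to -52.7 kcal/mol between the separate, relaxed molecules of the two sides, in electronic energy at ωB97M-V/def2-TZVP//B3LYP-D3(BJ)/def2-SVP in the gas phase.

For the breakdown of the climb, the starting figure is a barrier that comes to 12.6 kcal/mol above the separated molecules, in electronic energy at B3LYP-D3(BJ)/def2-SVP in the gas phase. The 20.0 kcal/mol of electronic energy to distort partner A, the 8.5 kcal/mol of electronic energy to distort partner B and the electronic interaction energy of -15.9 kcal/mol between them add up to the barrier of 12.6 kcal/mol in electronic energy above the separated molecules at B3LYP-D3(BJ)/def2-SVP in the gas phase. Split by partner, the electronic distortion energy of partner A at B3LYP-D3(BJ)/def2-SVP in the gas phase, 20.0 kcal/mol, is larger than that of partner B, 8.5 kcal/mol. On the frontier orbitals of the pair, the gap from the HOMO of partner B to the LUMO of partner A at B3LYP-D3(BJ)/def2-SVP, 6.1 eV, is smaller than the gap from the HOMO of partner A to the LUMO of partner B at B3LYP-D3(BJ)/def2-SVP, 6.5 eV.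

The final figure for the climb is a barrier that comes to 17.4 kcal/mol above the separated molecules, in electronic energy at ωB97M-V/def2-TZVP//B3LYP-D3(BJ)/def2-SVP in the gas phase. The blind forecast of 19.0 kcal/mol for the barrier in electronic energy above the separated molecules at ωB97M-V/def2-TZVP//B3LYP-D3(BJ)/def2-SVP in the gas phase was 1.6 kcal/mol too high, which counts as a hit.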